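The question: for the reaction `CC[N:1]=[N+:2]=[N-:3].CC(=O)c1ccc([C:4]#[CH:6])cc1>>CC[n:1]1[n:2][n:3][c:4](-c2ccc(C(C)=O)cc2)[cH:6]1`, how high is the barrier, how long are the two forming bonds at the transition state, and where on the path does that transition state stand? The forecaster could see the structures, the bonds that change, the level and the medium, and it could see no number of the calculation. The step drawn here, read from left to right, is a 1,3-dipolar cycloaddition of an azide to an alkyne. Partner A is `CC[N:1]=[N+:2]=[N-:3]`, which bears N1, N2 and N3, and partner B is `[CH:6]#[C:4]c1ccc(C(C)=O)cc1`, which bears C4 and C6. In the drawing, N1 carries the ethyl group and N3 is the terminal nitrogen of the azide unit. C6 is the terminal alkyne carbon with its hydrogen, and C4 carries the aryl ring with the acetyl group. Two bonds form, N1-C6 and N3-C4, and they close the ring of N1, N2, N3, C4 and C6.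

The forecaster reasoned that the azide would have to bend and that the alkyne substituents would have to bend back. It expected the barrier to carry that cost. The forecaster thought that the acetyl group would make the alkyne a somewhat better acceptor toward N3 and that this would ease the barrier a little. The forecaster reasoned that C6 would be small and open, so that contact at that end would come readily. It expected N1-C6 to be the shorter of the two forming bonds at the transition state, with N3-C4 the longer one. The forecaster argued that the character of this ring closure would put the transition state in the middle of the path. The forecaster guessed a figure for the barrier above the complex of the two partners and a length for each forming bond.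

Now the calculated geometry. The path runs in one stage. The calculation has N1-C6 at 2.12 Å at the transition state; the forecast of 2.15 Å for N1-C6 proved 0.03 Å too long, which counts as a hit. The other ring bond appears as N3-C4 at 2.30 Å; the forecast of 2.35 Å for N3-C4 proved 0.05 Å too long, which counts as a hit. For scale, the ring at the product end of the path has N1-C6 at 1.36 Å at the product end of the path and N3-C4 at 1.37 Å.

How far have the bonds come? Bond orders are Wiberg bond orders in the IAO basis and charges are IAO charges, at B3LYP-D3(BJ)/def2-SVP. The forming bonds carry N1-C6 with a bond order of 0.31 at the transition state and N3-C4 with a bond order of 0.25. The bonds of the azide unit and the alkyne carry N1-N2 with a bond order of 1.45, N2-N3 with a bond order of 2.15 and C6-C4 with a bond order of 2.49. N1-C6 stands at 24% of its change in bond order, and N3-C4 stands at 19% of its change in bond order. On average the two forming bonds stand at 22% of their change in bond order, with a synchronicity of 0.89 at the transition state. The blind forecast that the transition state would be central does not hold: the transition state is early.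

Turning to the frontier orbitals of the two partners, the gap from the HOMO of partner B to the LUMO of partner A at B3LYP-D3(BJ)/def2-SVP, 6.1 eV, is larger than the gap from the HOMO of partner A to the LUMO of partner B at B3LYP-D3(BJ)/def2-SVP, 4.9 eV. Charge passes between them as well: partner A has given up 0.05 e of charge at the transition state, and partner B has taken up 0.05 e of charge at the transition state.

The energy of the step comes next. What follows is electronic energy at ωB97M-V/def2-TZVP on geometries from B3LYP-D3(BJ)/def2-SVP in the gas phase, with each barrier counted from the complex of the two partners, wherever nothing else is named. Overall the step has a reaction energy of -72.9 kcal/mol at ωB97M-V/def2-TZVP//B3LYP-D3(BJ)/def2-SVP in the gas phase, in electronic energy, between the minima at the two ends of the path. For the climb to the transition state the calculation gives a barrier of 23.4 kcal/mol at ωB97M-V/def2-TZVP//B3LYP-D3(BJ)/def2-SVP in the gas phase, in electronic energy, above the complex of the two partners. The blind forecast of 25.0 kcal/mol for the barrier in electronic energy above the complex of the two partners at ωB97M-V/def2-TZVP//B3LYP-D3(BJ)/def2-SVP in the gas phase proved 1.6 kcal/mol too high, which counts as a hit.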